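Question: how high is the barrier for the shift of the hydroxyl group in `Cc1ncc(O)[nH]1` from one ring carbon to its neighbour, and what does the transition state look like?

The forecaster could see the two drawn structures, the list of bonds that change, and the method and medium of the calculation. It could see no energy, no length and no bond order. The reaction is `Cc1[n:8][cH:6][c:2]([OH:3])[nH:4]1>>CC1=[N:8][C@@H:6]([OH:3])[C-:2]=[NH+:4]1`. In the reactant, O3 of the hydroxyl group is bonded to C2, a ring carbon that sits between C6 and N4. In the product `CC1=[N:8][C@@H:6]([OH:3])[C-:2]=[NH+:4]1`, O3 is bonded to C6, which now carries four substituents. C2 is drawn with a negative formal charge and N4 with a positive one. So C6-O3 forms and C2-O3 breaks, and the three reacting atoms O3, C2 and C6 make a ring of three at the transition state.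

The forecaster reasoned that the cyclic conjugation of the five-membered ring would be given up in this step. It expected the charge-separated product to lie high above the reactant. The forecaster thought that the carbanion at C2 would find no good acceptor, and that the neighbouring nitrogen atoms could steady the charges only in part. It argued that no base or nucleophile would assist, so that the oxygen should have to cross by a bridged arrangement with partial bonds to both carbons. From all this it expected a very large barrier. The forecaster inferred that a transition state below such a high product should look like that product. It therefore expected the bond from C2 to the oxygen to be stretched a long way, and it expected the new bond to C6 to be the shorter of the two.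

Now the calculation, geometry before energy. The saddle point has a single imaginary frequency of 516i cm-1, and the calculation gives 1.77 Å for C6-O3 and 1.68 Å for C2-O3 at the transition state. For reference, the path starts with C2-O3 measuring 1.35 Å at the reactant end of the path and finishes with C6-O3 measuring 1.39 Å at the product end of the path. A word on terms: by bond order is meant the Wiberg bond order in the IAO basis, by charge the IAO charge, at B3LYP-D3(BJ)/def2-SVP. The bridging oxygen holds a C6-O3 bond order of 0.52 at the transition state and a C2-O3 bond order of 0.65. As a measure of progress, on average the two forming and breaking bonds stand at 44% of their change in bond order. The calculation also finds that along the path the bonds change in one stage. The charge on the two carbons is given as C2 with a charge of 0.24 e at the reactant end of the path and C6 with a charge of -0.18 e. At the saddle point the calculation gives C2 with a charge of -0.17 e at the transition state and C6 with a charge of 0.15 e.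

For the energies a convention is needed: barriers are counted from the minimum at the reactant end of the path; unless something else is named they are given in electronic energy, in the gas phase, at ωB97M-V/def2-TZVP//B3LYP-D3(BJ)/def2-SVP. The calculation gives a barrier of 82.5 kcal/mol in electronic energy above the minimum at the reactant end of the path at ωB97M-V/def2-TZVP//B3LYP-D3(BJ)/def2-SVP in the gas phase. For the whole step it gives a reaction energy of 49.4 kcal/mol in electronic energy between the minima at the two ends of the path at ωB97M-V/def2-TZVP//B3LYP-D3(BJ)/def2-SVP in the gas phase. With other functionals, the same saddle point gives a barrier in electronic energy above the minimum at the reactant end of the path in the gas phase of 88.6 kcal/mol at B3LYP-D3(BJ)/def2-SVP, 86.5 kcal/mol at M06-2X/def2-TZVP and 82.5 kcal/mol at ωB97M-V/def2-TZVP.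

The verdicts, guess by guess. On the height of the climb, the blind forecast of 70.0 kcal/mol for the barrier in electronic energy above the minimum at the reactant end of the path at ωB97M-V/def2-TZVP//B3LYP-D3(BJ)/def2-SVP in the gas phase came out 12.5 kcal/mol too low. On the forming bond, the blind forecast of 1.80 Å for C6-O3 at the transition state came out 0.03 Å too long, which counts as a hit. On the breaking bond, the forecast of 2.05 Å for C2-O3 came out 0.37 Å too long. On the place of the saddle point along the path, the blind forecast that the transition state would be late does not hold: the transition state is central.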